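`CC(C)[C@@H:8]([CH:5]=[CH2:2])[O:4][C:7]#[N:1]>>CC(C)/[CH:8]=[CH:5]\[CH2:2][N:1]=[C:7]=[O:4]`

`COC[C@H:8]([CH:5]=[CH2:2])[O:4][C:7]#[N:1]>>COC/[CH:8]=[CH:5]\[CH2:2][N:1]=[C:7]=[O:4]`

The pair shown is made of two reactions of a single class: from left to right as drawn, a [3,3]-sigmatropic rearrangement of an allylic cyanate or thiocyanate to an isocyanate or isothiocyanate each time.

One group separates the two structures: C8 carries an isopropyl group in the isopropyl member and a methoxymethyl group in the methoxymethyl member. On the left-hand side of each reaction stands an allylic cyanate, with C8 bonded to O4, O4 to the cyano carbon C7, and C8 to a vinyl unit made of C5 and C2. On the right-hand side stands an allylic isocyanate, with the chain ending at C2 on the nitrogen N1 of the isocyanate group. In both reactions, N1-C2 is a new bond and O4-C8 is lost. C7-O4 rises to a double bond, N1-C7 drops from a triple to a double bond, C8-C5 rises to a double bond, and C5-C2 drops to a single bond. The changed group stands directly on C8 on both sides, an atom whose bonds change. On the left-hand side, C8 also holds O4; on the right-hand side, it is one end of the double bond to C5.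

Neither kind of energy has structures of its own: structures and harmonic frequencies are those of B3LYP-D3(BJ)/def2-SVP; right-hand side less left-hand side, taken between the reactant and the product, each at its lowest located minimum: that is either member's reaction energy; the level B3LYP-D3(BJ)/def2-SVP and the gas phase are common to the four reaction energies; which member has the lower, that is the more negative, reaction energy is said only for differences above 1.0 kcal/mol; the zero-point-corrected energy of a molecule is its electronic energy together with what its harmonic vibrations hold at absolute zero.

Taken in electronic energy, the reaction energy is -28.1 kcal/mol in the isopropyl member's case and -30.3 kcal/mol in the methoxymethyl member's, so that the methoxymethyl member lies 2.2 kcal/mol lower.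

The isopropyl member's reaction energy in the zero-point-corrected energy amounts to -27.2 kcal/mol, the methoxymethyl member's to -29.1 kcal/mol: the methoxymethyl member is lower in reaction energy by 1.9 kcal/mol.

Run the methoxymethyl member's reaction forwards and the isopropyl member's backwards, on paper: the energy of that exchange is the methoxymethyl member's reaction energy less the isopropyl member's.

The step from electronic energy to the zero-point-corrected energy changes the reaction energy of the isopropyl member by +0.9 kcal/mol and that of the methoxymethyl member by +1.2 kcal/mol; the difference was -2.2 kcal/mol and becomes -1.9 kcal/mol: a change of 0.3 kcal/mol.

Within the class (205 counted pairs from 147 reactions), a reaction energy shifts by 0.4 kcal/mol in the median, a difference by 0.2 kcal/mol (sizes only); eight in ten differences change by 0.4 kcal/mol at most; a lower member is named in electronic energy in 151 pairs; in the zero-point-corrected energy that member stays lower in 148, gives way in none, and the call is too close in 3; that count includes this pair.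

For a pair of the class that was not counted, no correction is applied: the difference in electronic energy is taken over in the zero-point-corrected energy, and eight times out of ten that misses by 0.4 kcal/mol or less; of the 151 ranked pairs the ranking survives in 148; for a single reaction energy the median shift is 0.4 kcal/mol, two times the difference's 0.2 kcal/mol or more; whether the harmonic treatment is right in itself, these counts do not say.

This pair's own difference changes by 0.3 kcal/mol between the two settings, within the rule's 0.4 kcal/mol; the methoxymethyl member stays the lower member, in electronic energy and in the zero-point-corrected energy.

How often such an estimate holds was counted on some computed cases of the class; for further cases it may hold less often.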